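`c1ccc([N+:7](=[CH2:1])[O-:8])cc1.C/[CH:5]=[CH:2]\CC#N`

The ring to keep in view is the one the five reacting atoms make at the saddle point, C1, N7, O8, C2 and C5, and it belongs to this reaction: `c1ccc([N+:7](=[CH2:1])[O-:8])cc1.C/[CH:5]=[CH:2]\CC#N>>C[C@@H:5]1[CH2:1][N:7](c2ccccc2)[O:8][C@@H:2]1CC#N`. As drawn, from left to right, this step is a 1,3-dipolar cycloaddition of a nitrone to an alkene.

Reading the left side: C1 is a methylene end, double-bonded to N7. N7 carries the phenyl group and a formal plus charge, and O8 is bonded to N7 with a formal minus charge. In the other molecule C5 and C2 share a double bond, with a methyl group on C5 and a cyanomethyl group on C2. Two bonds form, C1-C5 and O8-C2. C1-N7 drops to a single bond, and so does C5-C2. In the product N7 keeps the phenyl group, C5 keeps the methyl group and C2 keeps the cyanomethyl group. The saddle point here is endo, with the methyl group as the reference group.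

The saddle point and the minima on both sides were optimised at B3LYP-D3(BJ)/def2-SVP, and every other level below is a single point on those structures. How high is the barrier at that level? What do the other levels give for this saddle point? And how far does each of them lie from the value at the geometry's own level?

Convention for these notes: the level is B3LYP-D3(BJ)/def2-SVP in the gas phase, the energies are given in electronic energy and a barrier is counted from the separated molecules, unless something else is named. On that footing the step has a barrier that comes to 3.0 kcal/mol above the separated molecules, in electronic energy at B3LYP-D3(BJ)/def2-SVP in the gas phase. The next single point shows a barrier that comes to 2.7 kcal/mol above the separated molecules, in electronic energy at B3LYP-D3(BJ)/6-31G(d)//B3LYP-D3(BJ)/def2-SVP in the gas phase. Four levels remain, taken name by name. The first of them yields a barrier that comes to 5.9 kcal/mol above the separated molecules, in electronic energy at ωB97X-D/def2-SVP//B3LYP-D3(BJ)/def2-SVP in the gas phase. Its partner with the other basis set yields a barrier that comes to 9.0 kcal/mol above the separated molecules, in electronic energy at ωB97X-D/6-311+G(d,p)//B3LYP-D3(BJ)/def2-SVP in the gas phase. The third brings a barrier that comes to 8.0 kcal/mol above the separated molecules, in electronic energy at M06-2X/6-311+G(d,p)//B3LYP-D3(BJ)/def2-SVP in the gas phase. The fourth brings a barrier that comes to 10.1 kcal/mol above the separated molecules, in electronic energy at M06-2X/def2-TZVP//B3LYP-D3(BJ)/def2-SVP in the gas phase.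

Now the other end of the path: the product against the two separate reactants, level by level in the same sequence. The starting entry is a reaction energy of -37.9 kcal/mol between the separate, relaxed molecules of the two sides, in electronic energy at B3LYP-D3(BJ)/def2-SVP in the gas phase. Next stands a reaction energy of -38.4 kcal/mol between the separate, relaxed molecules of the two sides, in electronic energy at B3LYP-D3(BJ)/6-31G(d)//B3LYP-D3(BJ)/def2-SVP in the gas phase. After that comes a reaction energy of -45.1 kcal/mol between the separate, relaxed molecules of the two sides, in electronic energy at ωB97X-D/def2-SVP//B3LYP-D3(BJ)/def2-SVP in the gas phase. The entry beside it is a reaction energy of -39.1 kcal/mol between the separate, relaxed molecules of the two sides, in electronic energy at ωB97X-D/6-311+G(d,p)//B3LYP-D3(BJ)/def2-SVP in the gas phase. Then comes a reaction energy of -41.5 kcal/mol between the separate, relaxed molecules of the two sides, in electronic energy at M06-2X/6-311+G(d,p)//B3LYP-D3(BJ)/def2-SVP in the gas phase. The closing entry is a reaction energy of -39.3 kcal/mol between the separate, relaxed molecules of the two sides, in electronic energy at M06-2X/def2-TZVP//B3LYP-D3(BJ)/def2-SVP in the gas phase.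

Back to the barrier, this time measured against the geometry's own level, one single point after another. Starting with the nearest name, going from B3LYP-D3(BJ)/def2-SVP to B3LYP-D3(BJ)/6-31G(d)//B3LYP-D3(BJ)/def2-SVP, in electronic energy in the gas phase, moves the barrier, counted from the separated molecules, by 0.3 kcal/mol: the two values count as about the same. For the third name on my list, going from B3LYP-D3(BJ)/def2-SVP to ωB97X-D/def2-SVP//B3LYP-D3(BJ)/def2-SVP, in electronic energy in the gas phase, raises the barrier, counted from the separated molecules, by 2.9 kcal/mol. With its partner, going from B3LYP-D3(BJ)/def2-SVP to ωB97X-D/6-311+G(d,p)//B3LYP-D3(BJ)/def2-SVP, in electronic energy in the gas phase, raises the barrier, counted from the separated molecules, by 6.0 kcal/mol. Turning to the remaining name, going from B3LYP-D3(BJ)/def2-SVP to M06-2X/6-311+G(d,p)//B3LYP-D3(BJ)/def2-SVP, in electronic energy in the gas phase, raises the barrier, counted from the separated molecules, by 5.0 kcal/mol. And for the final entry, going from B3LYP-D3(BJ)/def2-SVP to M06-2X/def2-TZVP//B3LYP-D3(BJ)/def2-SVP, in electronic energy in the gas phase, raises the barrier, counted from the separated molecules, by 7.1 kcal/mol.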